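The structures fix the question before any energy is considered. In the methylthio member, `CS[c:7]1o[cH:6][cH:2][cH:8]1.Fc1cccc([CH:4]=[O:9])c1>>CS[C@@:7]12O[C@@H:6]([CH:2]=[CH:8]1)[C@H:4](c1cccc(F)c1)[O:9]2`, the furan `CS[c:7]1[cH:8][cH:2][cH:6]o1` meets the aldehyde `O=Cc1cccc(F)c1`. The furan carries its methylthio group on C7, a ring carbon bonded to the ring oxygen, while C6, the other carbon bonded to that oxygen, carries hydrogen. In the methoxy member, `CO[c:7]1o[cH:6][cH:2][cH:8]1.Fc1cccc([CH:4]=[O:9])c1>>CO[C@:7]12O[C@H:6]([CH:2]=[CH:8]1)[C@@H:4](c1cccc(F)c1)[O:9]2`, the furan `CO[c:7]1[cH:8][cH:2][cH:6]o1` carries a methoxy group on C7 and meets the same aldehyde. In each reaction two bonds form, C6-C4 to the aldehyde carbon and C7-O9 to the aldehyde oxygen, and a new ring closes across the furan. The varied group thus sits on an atom that gains a bond.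

From the structures alone, one would expect that group to matter. The forecaster pictured positive character developing at C7 in the transition state. It reasoned that the group would act through its support of that charge and through its push on the furan's highest occupied orbital. The forecaster argued that a methoxy lone pair would overlap well with the adjacent carbon. It reasoned that a methylthio lone pair would sit in a more diffuse orbital with poorer overlap. The forecaster thought that the oxygen-rich carbon of the methoxy product would already offer some benefit at the transition state. The sulfur analogue was expected to gain less. The forecaster concluded that the methoxy member should have the lower barrier; it also guessed a figure for the gap.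

Unless something else is named, barriers are counted from the separated molecules and given in electronic energy, in the gas phase, at ωB97M-V/def2-TZVP//B3LYP-D3(BJ)/def2-SVP. On the ordering of the two members, the blind forecast that the methoxy member would have the lower barrier holds: the barrier in electronic energy above the separated molecules at ωB97M-V/def2-TZVP//B3LYP-D3(BJ)/def2-SVP in the gas phase for the methylthio member, 22.6 kcal/mol, is higher than that for the methoxy member, 16.0 kcal/mol. The blind forecast of 1.5 kcal/mol for the gap by which the methoxy member would lie below the other, both barriers taken in electronic energy above the separated molecules at ωB97M-V/def2-TZVP//B3LYP-D3(BJ)/def2-SVP in the gas phase, came out 5.1 kcal/mol too small. In the calculation, the barrier in electronic energy above the separated molecules at ωB97M-V/def2-TZVP//B3LYP-D3(BJ)/def2-SVP in the gas phase of the methylthio member lies 6.6 kcal/mol above that of the methoxy member.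

Each transition state is exo, with the reacting atoms in a ring of six atoms. The varied group stands on C7. The bond to ask about next is C7-O9. C7-O9 at the transition state of the methylthio member, 2.01 Å, is shorter than that bond at the transition state of the methoxy member, 2.06 Å. The other forming bond is C6-C4. The optimised structures have C6-C4 at 1.84 Å at the transition state of the methoxy member and C6-C4 at 1.81 Å at the transition state of the methylthio member.

How far have the two bonds come? The bond orders are of Wiberg's kind, in the IAO basis, at B3LYP-D3(BJ)/def2-SVP. On that scale, the two forming bonds have made 50% of their change in bond order on average at the transition state of the methoxy member, and the two forming bonds have made 55% of their change in bond order on average at the transition state of the methylthio member. C6-C4 is further along than C7-O9 at the transition state of the methoxy member, and at the transition state of the methylthio member, C6-C4 is further along than C7-O9. And how evenly do they change? The synchronicity at the transition state of the methoxy member, 0.68, and that at the transition state of the methylthio member, 0.73, are about the same. Along the path, the transition state is central in both members.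

The step ends in `CS[C@:7]12[CH:8]=[CH:2][C@H:6](O1)[C@H:4](c1cccc(F)c1)[O:9]2` and `CO[C@@:7]12[CH:8]=[CH:2][C@@H:6](O1)[C@@H:4](c1cccc(F)c1)[O:9]2`, where C7 bears the ring oxygen, O9 and the varied group. For these two ends of the path, the reaction energy in electronic energy between the separate, relaxed molecules of the two sides at ωB97M-V/def2-TZVP//B3LYP-D3(BJ)/def2-SVP in the gas phase for the methylthio member, 2.1 kcal/mol, is higher than that for the methoxy member, -3.9 kcal/mol. For a second view of the two barriers, the barrier in electronic energy above the separated molecules at B3LYP-D3(BJ)/def2-SVP in the gas phase for the methylthio member, 22.0 kcal/mol, is higher than that for the methoxy member, 15.3 kcal/mol.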